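Let us put the step on the board: `C[C:7]#[N+:2][CH2-:4].C[C:9](C)=[CH:5]OC(F)(F)F>>C[C:7]1=[N:2][CH2:4][C:9](C)(C)[C@@H:5]1OC(F)(F)F`.

The forecaster pictured the left-hand molecule as a strongly bent, carbene-like dipole. It reasoned, probably mistakenly, that C4 would be the nucleophilic end and that C7 would be the electrophilic end; in a bent nitrile ylide the nucleophilic end is usually the nitrile carbon, here C7.

As drawn, from left to right, this step is a 1,3-dipolar cycloaddition of a nitrile ylide to an alkene. Partner A is `[CH2-:4][N+:2]#[C:7]C`, which bears N2, C4 and C7, and partner B is `C[C:9](C)=[CH:5]OC(F)(F)F`, which bears C5 and C9.

Now we read the drawing with care. C7 is bonded to N2 and carries a methyl group. C4 is the methylene end, bonded to N2. In partner B, C5 bears one hydrogen and an oxygen that carries the trifluoromethyl group, while C9 bears two methyl groups. Two bonds form, C7-C5 and C4-C9, and C5-C9 drops to a single bond. The product is drawn with a five-membered ring that holds a carbon-nitrogen double bond.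

Back to the forecast. The forecaster thought the three fluorines would pull hard on the oxygen lone pair. It judged partner B to be only mildly electron-rich. The two methyl groups on C9 should make C4-C9 the harder bond to close, and that bond should lag behind. The forecaster expected C7-C5 to be the more advanced contact, since C5 should be open to approach. It guessed a length for each contact, with C7-C5 the shorter of the two.

The forecaster reasoned that the dipole would be a high-energy species. It expected two sigma bonds in place of two pi bonds to make the step strongly exothermic. The transition state should then lie early, with both forming bonds still long. The forecaster argued that the mild donor character of partner B and the methyl groups on C9 would raise the barrier. It concluded that the intrinsic reactivity of the dipole would keep that barrier in check. It guessed a single figure for the barrier.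

Now we open the calculation at the saddle point itself. The optimised structure has a single imaginary frequency of 353i cm-1. On the side of C5 we find a C7-C5 distance of 2.35 Å at the transition state. The forecast of 2.20 Å for C7-C5 came out 0.15 Å too short, which counts as a hit. On the other side stands a C4-C9 distance of 2.55 Å. The forecast of 2.45 Å for C4-C9 came out 0.10 Å too short, which counts as a hit. For scale, we write beside them a C7-C5 distance of 1.52 Å at the product end of the path and a C4-C9 distance of 1.56 Å.

A word on our terms: by bond order is meant the Wiberg bond order in the IAO basis, by charge the IAO charge, at B3LYP-D3(BJ)/def2-SVP. The two new bonds appear as C7-C5 with a bond order of 0.24 at the transition state and C4-C9 with a bond order of 0.22. The bonds already present on the left of the arrow stand as C5-C9 with a bond order of 1.61 and C4-N2 with a bond order of 1.42. How far along is that? C7-C5 stands at 24% of its change in bond order, and C4-C9 stands at 23% of its change in bond order. The two forming bonds have made 23% of their change in bond order on average. The blind forecast that the transition state would be early holds: the transition state is early.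

Along the whole path, the path has a single stage, and along the path C7-C5 and C4-C9 change together. The saddle point carries a synchronicity of 0.98 at the transition state. C7-C5 makes up 38% of the stretching of the two forming bonds in the imaginary mode, and C4-C9 makes up 62% of the stretching of the two forming bonds in the imaginary mode.

We turn to the frontier orbitals. For partner A the calculation places the HOMO of partner A at -5.3 eV at B3LYP-D3(BJ)/def2-SVP and the LUMO of partner A at -0.1 eV at B3LYP-D3(BJ)/def2-SVP. For partner B come the HOMO of partner B at -6.8 eV at B3LYP-D3(BJ)/def2-SVP and the LUMO of partner B at 0.2 eV at B3LYP-D3(BJ)/def2-SVP. The gap from the HOMO of partner B to the LUMO of partner A at B3LYP-D3(BJ)/def2-SVP, 6.6 eV, is larger than the gap from the HOMO of partner A to the LUMO of partner B at B3LYP-D3(BJ)/def2-SVP, 5.6 eV.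

Energies take the final stretch of the board. The level is PBE0-D3(BJ)/def2-TZVP//B3LYP-D3(BJ)/def2-SVP in the gas phase, the energies are given in electronic energy with zero-point energy and a barrier is counted from the separated molecules, unless something else is named. Between the two sides of the arrow stands a reaction energy of -69.0 kcal/mol at PBE0-D3(BJ)/def2-TZVP//B3LYP-D3(BJ)/def2-SVP in the gas phase, in electronic energy with zero-point energy, between the separate, relaxed molecules of the two sides. The cost of bending the partners is the next thing to ask about. The electronic distortion energy of partner A at B3LYP-D3(BJ)/def2-SVP in the gas phase, 11.8 kcal/mol, is larger than that of partner B, 7.9 kcal/mol. The 11.8 kcal/mol of electronic energy to distort partner A, the 7.9 kcal/mol of electronic energy to distort partner B and the electronic interaction energy of -13.1 kcal/mol between them add up to the barrier of 6.6 kcal/mol in electronic energy above the separated molecules at B3LYP-D3(BJ)/def2-SVP in the gas phase. The climb we set out to find is an 8.9 kcal/mol barrier at PBE0-D3(BJ)/def2-TZVP//B3LYP-D3(BJ)/def2-SVP in the gas phase, in electronic energy with zero-point energy, above the separated molecules. The blind forecast of 11.0 kcal/mol for the barrier in electronic energy with zero-point energy above the separated molecules at PBE0-D3(BJ)/def2-TZVP//B3LYP-D3(BJ)/def2-SVP in the gas phase came out 2.1 kcal/mol too high.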